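A: Start with what the forecaster could see. It had the two drawn structures, `C[C@H](O)[C@H](C)O` and `C[C@@H](O)[C@@H](C)O`, the list of changing bonds, and the question. It had no energy, no length and no geometry from any calculation.

B: And what do the drawings alone say?

A: Read the labelled form, `C[C@H:2]([OH:3])[C@H:9](C)[OH:4]>>C[C@@H:2]([OH:4])[C@@H:9](C)[OH:3]`. C2 and C9 are neighbours, and each carries a hydrogen, a methyl group and a hydroxyl group. C2-O3 breaks and C9-O4 breaks. C9-O3 forms and C2-O4 forms. The two hydroxyl groups trade places, and both stereocentres change their descriptor.

B: So the reacting atoms are C2, O3, C9 and O4, a ring of four atoms. How did the forecaster get from there to a barrier?

A: The forecaster reasoned that two carbon-oxygen bonds would have to give way in a single event. It thought that each oxygen would have to bridge both carbons, and that oxygen should be a poor bridging atom. The forecaster judged that the methyl groups could steady some positive charge on the carbons, but it thought that this help would not rescue the process. It expected a costly step on that account.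

B: And the geometry?

A: The forecaster mistakenly argued that reactant and product should be the same compound, since the two carbons carry identical substituents; the two structures are in fact enantiomers. It inferred that the saddle point would have to be symmetric. At C2 it expected the departing oxygen and the arriving oxygen to stand equally far away, both stretched beyond an ordinary carbon-oxygen single bond. The forecaster concluded that a saddle forced to the midpoint should be central.

B: Then take the lengths. Where does C2-O3 begin?

A: The optimised reactant has C2-O3 at 1.42 Å at the reactant end of the path. At the top of the path the structure shows C2-O3 at 1.96 Å at the transition state. On this bond, the forecast of 2.02 Å for C2-O3 came out 0.06 Å too long, which counts as a hit.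

B: And its partner on the same carbon?

A: There the calculation finds C2-O4 at 1.96 Å. The forecast of 2.02 Å for C2-O4 came out 0.06 Å too long, which counts as a hit.

B: What of the other carbon?

A: C9-O4 at the transition state, 1.96 Å, and C2-O3, 1.96 Å, are about the same, and C9-O3 at the transition state, 1.96 Å, and C2-O4, 1.96 Å, are about the same.

B: Is it a true saddle point, and what moves in it?

A: It has a single imaginary frequency of 864i cm-1. Within that mode, C2-O3 makes up 25% of the stretching of the four forming and breaking bonds in the imaginary mode, and C2-O4 makes up 25% of the stretching of the four forming and breaking bonds in the imaginary mode.

B: Lengths are one measure. How far have the bonds come electronically?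

A: A convention for that: charges are IAO charges and bond orders are Wiberg bond orders in the IAO basis, at B3LYP-D3(BJ)/def2-SVP. At C2, C2-O3 stands at 63% of its change in bond order at the transition state, while C2-O4 stands at 37% of its change in bond order. Over the whole ring, on average the four forming and breaking bonds stand at 50% of their change in bond order. Regarding where the saddle lies, the blind forecast that the transition state would be central holds: the transition state is central.

B: Does the oxygen carry charge there?

A: The computed charges show O3 with a charge of -0.54 e at the reactant end of the path and O3 with a charge of -0.67 e at the transition state.

B: Now the energies. Which convention?

A: Throughout, the level is ωB97M-V/def2-TZVP//B3LYP-D3(BJ)/def2-SVP in the gas phase and the energies are given in electronic energy, unless something else is named; a barrier is counted from the minimum at the reactant end of the path. The two ends of the path are linked by a reaction energy in electronic energy between the minima at the two ends of the path at ωB97M-V/def2-TZVP//B3LYP-D3(BJ)/def2-SVP in the gas phase that comes to 0.0 kcal/mol.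

B: And how high is the climb?

A: The exchange of the two hydroxyl groups has a barrier in electronic energy above the minimum at the reactant end of the path at ωB97M-V/def2-TZVP//B3LYP-D3(BJ)/def2-SVP in the gas phase that comes to 86.1 kcal/mol. For this quantity, the blind forecast of 60.0 kcal/mol for the barrier in electronic energy above the minimum at the reactant end of the path at ωB97M-V/def2-TZVP//B3LYP-D3(BJ)/def2-SVP in the gas phase came out 26.1 kcal/mol too low.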